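The bonds to be made in `C/[CH:9]=[N+:6](/C)[O-:5].CCC/[CH:7]=[CH:8]\C>>CCC[C@@H:7]1[C@H:9](C)[N:6](C)[O:5][C@@H:8]1C` are C9-C7 and O5-C8. No bond is drawn as broken outright. C9-N6 drops to a single bond. C7-C8 drops to a single bond as well. N6-O5 is drawn as a single bond on both sides of the arrow.

As drawn, from left to right, this step is a 1,3-dipolar cycloaddition of a nitrone to an alkene.

The nitrone `C/[CH:9]=[N+:6](/C)[O-:5]` has C9 joined by a double bond to N6. C9 carries one methyl group, and N6 carries the other methyl group and a formal positive charge. O5 is bonded to N6 and carries a formal negative charge. O5 and C9 are the two ends of the three-atom unit O5, N6, C9. The alkene `CCC/[CH:7]=[CH:8]\C` has its double bond between C7 and C8. C7 carries a propyl chain and C8 a methyl group, and each of C7, C8 and C9 carries one hydrogen as drawn.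

The product `CCC[C@@H:7]1[C@H:9](C)[N:6](C)[O:5][C@@H:8]1C` joins C9 to C7 and O5 to C8, so a ring closes through N6. The ring of the product has five members. The propyl chain stays on C7, and the methyl groups stay on C8, C9 and N6. In the product neither N6 nor O5 carries a formal charge. The transition state on this path is the exo one.

For the numbers along the path, energies are given in electronic energy at B3LYP-D3(BJ)/def2-SVP in the gas phase and a barrier is counted from the complex of the two partners, unless something else is named. In the same way, bond orders are Wiberg bond orders in the IAO basis and charges are IAO charges.

How far apart are C9 and C7, and O5 and C8, near the start of the stretch in which the bonds change? In the calculation, the point at 3% of the stretch of the path in which the bonds change has an electronic energy at B3LYP-D3(BJ)/def2-SVP in the gas phase of 7.3 kcal/mol above the complex of the two partners, with 2.78 Å for C9-C7 (bond order 0.05), 2.56 Å for O5-C8 (0.06). Along the path the bonds change in one stage.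

Where does the transition state lie? On the computed path, the transition state comes at 50% of the stretch of the path in which the bonds change.

How high does that point stand? The calculation finds an 18.2 kcal/mol barrier at B3LYP-D3(BJ)/def2-SVP in the gas phase, in electronic energy, above the complex of the two partners. Beside it stands a 21.5 kcal/mol barrier at ωB97M-V/def2-TZVP//B3LYP-D3(BJ)/def2-SVP in the gas phase, in electronic energy, above the complex of the two partners.

How far have the two forming bonds changed at that point? In the computed structure, the two forming bonds have made 39% of their change in bond order at the transition state, on average: by that measure (under 40% early, over 60% late) it is early; where it lies on the way, in per cent of the stretch, is another measure.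

Which lengths and bond orders do C9-C7 and O5-C8 have there? For these two bonds, the point at 50% of the stretch of the path in which the bonds change has an electronic energy at B3LYP-D3(BJ)/def2-SVP in the gas phase of 18.2 kcal/mol above the complex of the two partners, with 2.19 Å for C9-C7 (bond order 0.39), 2.13 Å for O5-C8 (0.34). The point at 50% of that stretch is not the path's end: its energy stands 38.1 kcal/mol above the minimum at the product end of the path. The step has a -19.9 kcal/mol reaction energy at B3LYP-D3(BJ)/def2-SVP in the gas phase, in electronic energy, between the minima at the two ends of the path.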